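In `NN[NH:8][CH2:3][NH:5][CH3:6]>>[NH:5]=[CH2:3].NN[NH:8][CH3:6]` the bond to be made is C6-N8, and the bonds to be broken are C6-N5 and C3-N8. The bonds that change in this step: a carbon-nitrogen bond forms, two carbon-nitrogen bonds break and a carbon-nitrogen single bond becomes a double bond; the members of its class, steps that start from one molecule, drawn from a public data set and recomputed here, share this pattern. Membership goes by the changing bonds and by which of them share an atom, not by what else the molecule bears; the largest member has 10 non-hydrogen atoms. The reactant `[CH3:6][NH:5][CH2:3][NH:8]NN` is an open chain of six non-hydrogen atoms, four of them nitrogen and two of them carbon, with no ring and no multiple bond. One end of the chain is a methyl group, C6, attached to N5. N5 bears one hydrogen, and its other neighbour is C3. C3 is a methylene carbon standing between N5 and N8, and it is the one carbon of the chain that bears two nitrogens. N8 bears one hydrogen and is attached to an unlabelled nitrogen, also with one hydrogen, and that nitrogen carries a terminal amino group. C6 and N8 are apart in the reactant, with N5 and C3 between them. At the saddle point the reacting atoms form a ring of four atoms. The products are `[NH:5]=[CH2:3]` and `NN[NH:8][CH3:6]`. C3-N5 rises to a double bond, and C3 now bears N5 and two hydrogens. C6-N8 is the new bond, and N8 now carries the methyl group at the end of a chain of three nitrogens. Gas phase, electronic energies, barriers from the minimum at the reactant end of the path; the geometries come from B3LYP-D3(BJ)/def2-SVP. Between B3LYP-D3(BJ)/def2-SVP and ωB97M-V/def2-TZVP this step's barrier moves by +3.0 kcal/mol: from 88.8 kcal/mol to 91.8 kcal/mol. Of its class 162 steps are computed alike: for them that move has a median of +0.1 kcal/mol, and eight of ten lie between -2.4 kcal/mol and +4.5 kcal/mol: this step lies inside that span. The class's median move is small, +0.1 kcal/mol, so it is the allowance that counts; for a next step of this class computed alike, add the class's median to its barrier at B3LYP-D3(BJ)/def2-SVP and allow 4.4 kcal/mol either way for the barrier at ωB97M-V/def2-TZVP: it held in eight of ten or more of these steps. Taken as it is, this step's barrier at B3LYP-D3(BJ)/def2-SVP misses the one at ωB97M-V/def2-TZVP by 3.0 kcal/mol; with the median added the sum reads 88.9 kcal/mol and misses by 2.9 kcal/mol: within the allowance. This step belongs to the 162 steps counted.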